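I look at the drawing: `COC(=O)[c:1]1[cH:2][cH:7]oc(=O)[cH:6]1.OC[C:3]#[CH:5]>>COC(=O)[C:1]1=[CH:2][C@@H:7]2OC(=O)[C@H:6]1[CH:5]=[C:3]2CO`. The ring oxygen sits on C7. The lactone carbonyl carbon sits on C6. C6 also touches C1, and C1 carries the ester group. C2 carries a hydrogen and links C1 to C7. In the alkyne, C3 carries the hydroxymethyl group and C5 carries a hydrogen.

The step drawn here, read from left to right, is a Diels-Alder reaction of a 2-pyrone with an alkyne.

I fix the changes now. C6-C5 forms. C7-C3 forms. C1-C2 rises to a double bond, and C1-C6 and C2-C7 drop to single bonds. C5-C3 ends as a double bond. The lactone bridge stays in the product and links C6 to C7.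

How high should the barrier be? The forecaster reasoned that the ring would be poor in electrons. The forecaster thought that the ester group on C1 would lower that density further. The forecaster assumed that the alkyne would act as a plain, unactivated partner. It judged that the electronic help would be small. It reasoned that the linear alkyne would have to bend and that the ring would give up delocalization. It expected the ester group to bring the barrier down somewhat.

And the energy of the whole step? The forecaster reasoned that two new sigma bonds in place of two pi bonds should release energy. It expected the lost ring delocalization to give part of that back. It expected the new bicyclic lactone to cost something too. It concluded that the step would be clearly exothermic.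

I need real energies now. Unless something else is named, an energy here is an electronic energy at ωB97M-V/def2-TZVP on geometries from B3LYP-D3(BJ)/def2-SVP in the gas phase, and a barrier is counted from the separated molecules. The calculation gives a barrier of 18.9 kcal/mol in electronic energy above the separated molecules at ωB97M-V/def2-TZVP//B3LYP-D3(BJ)/def2-SVP in the gas phase.

The blind forecast of 28.0 kcal/mol for the barrier in electronic energy above the separated molecules at ωB97M-V/def2-TZVP//B3LYP-D3(BJ)/def2-SVP in the gas phase lies 9.1 kcal/mol over the calculated value.

I keep the geometries and change the method. With the saddle point and the minima on both sides kept as optimised at B3LYP-D3(BJ)/def2-SVP, the barrier in electronic energy above the separated molecules in the gas phase comes to 14.1 kcal/mol at B3LYP-D3(BJ)/def2-SVP, 13.4 kcal/mol at B3LYP-D3(BJ)/6-31G(d), 15.5 kcal/mol at M06-2X/6-31G(d), 21.7 kcal/mol at ωB97X-D/def2-TZVP and 18.9 kcal/mol at ωB97M-V/def2-TZVP.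

I take the shifts one at a time. Set against B3LYP-D3(BJ)/def2-SVP, B3LYP-D3(BJ)/6-31G(d)//B3LYP-D3(BJ)/def2-SVP moves the barrier, counted from the separated molecules, by 0.7 kcal/mol, which counts as about the same, both in electronic energy in the gas phase. On to the next method. Set against B3LYP-D3(BJ)/def2-SVP, M06-2X/6-31G(d)//B3LYP-D3(BJ)/def2-SVP raises the barrier, counted from the separated molecules, by 1.4 kcal/mol, both in electronic energy in the gas phase. One remains. Set against B3LYP-D3(BJ)/def2-SVP, ωB97X-D/def2-TZVP//B3LYP-D3(BJ)/def2-SVP raises the barrier, counted from the separated molecules, by 7.6 kcal/mol, both in electronic energy in the gas phase.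

Where does the step lead? The path reaches a -36.9 kcal/mol reaction energy in electronic energy between the minima at the two ends of the path at ωB97M-V/def2-TZVP//B3LYP-D3(BJ)/def2-SVP in the gas phase. I also note a -33.4 kcal/mol reaction energy in electronic energy between the minima at the two ends of the path at B3LYP-D3(BJ)/def2-SVP in the gas phase. The calculation adds a -43.1 kcal/mol reaction energy in electronic energy between the separate, relaxed molecules of the two sides at ωB97M-V/def2-TZVP//B3LYP-D3(BJ)/def2-SVP in the gas phase.

The blind forecast of -24.0 kcal/mol for the reaction energy in electronic energy between the separate, relaxed molecules of the two sides at ωB97M-V/def2-TZVP//B3LYP-D3(BJ)/def2-SVP in the gas phase lies 19.1 kcal/mol over the calculated value.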